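`Fc1cccc([C:2]#[N+:7][O-:9])c1.C[C:6]#[C:3]Br>>C[c:6]1[o:9][n:7][c:2](-c2cccc(F)c2)[c:3]1Br`

`Fc1cccc([C:2]#[N+:7][O-:9])c1.CO[C:3]#[C:6]C>>CO[c:3]1[c:2](-c2cccc(F)c2)[n:7][o:9][c:6]1C`

The pair shown is made of two reactions of a single class: each time, from left to right as drawn, a 1,3-dipolar cycloaddition of a nitrile oxide to an alkyne.

One thing differs between the two drawings: the bromine on C3 in the bromo member is a methoxy group in the methoxy member. The left-hand side of each reaction has two molecules. One is the same nitrile oxide in both members, with the atoms C2, N7 and O9 in a row, a fluorophenyl group on C2, a triple bond between C2 and N7, a plus charge on N7 and a minus charge on O9. The other is a propyne with its triple bond between C3 and C6, a methyl group on C6 and the changed group on C3. The right-hand side has one neutral molecule, an isoxazole, with a five-membered ring of O9, N7, C2, C3 and C6. This side has two bonds that the left-hand side lacks: C2-C3 and O9-C6. No link between two atoms is gone, but the two triple bonds are: C2-N7 and C3-C6 are now ring bonds. The charges on N7 and O9 are gone as well. The changed group sits directly on an atom whose bonds change, on both sides: on the left, on C3 at one end of the triple bond; on the right, on the ring carbon C3, which is bonded to C2 and C6. In the bromo member the bromine atom is attached to C3. In the methoxy member the oxygen is attached there, with its methyl group on that oxygen.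

Lower means further towards the negative; at 1.0 kcal/mol or less apart, two reaction energies are too close to call; the reaction energies compared are electronic ones, for the gas phase; for both members the reaction energy is taken between the separate, relaxed molecules of the two sides, right-hand side less left-hand side; reactants and products keep the structures optimised at B3LYP-D3(BJ)/def2-SVP, at whichever level their energy is computed.

For the reaction energy at B3LYP-D3(BJ)/def2-SVP the calculation returns -83.4 kcal/mol for the bromo member and -85.2 kcal/mol for the methoxy member, so that the methoxy member lies 1.8 kcal/mol lower.

At ωB97M-V/def2-TZVP, -87.8 kcal/mol is computed as the reaction energy of the bromo member, -89.6 kcal/mol as that of the methoxy member, so that the methoxy member lies 1.8 kcal/mol lower.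

On paper, the methoxy member's reaction forwards and the bromo member's backwards add up to an exchange, whose energy is the methoxy member's reaction energy less the bromo member's.

Between B3LYP-D3(BJ)/def2-SVP and ωB97M-V/def2-TZVP the shifts in reaction energy are -4.4 kcal/mol for the bromo member, -4.4 kcal/mol for the methoxy member; the difference is -1.8 kcal/mol both times: unchanged to the tenth.

For this class the count runs over 245 pairs, which draw on 172 reactions: by size, reaction energies shift by 3.2 kcal/mol in the median and differences change by 0.5 kcal/mol; eight in ten differences change by no more than 1.1 kcal/mol; a lower member can be named at B3LYP-D3(BJ)/def2-SVP in 156 pairs: at ωB97M-V/def2-TZVP the same member is lower in 135, the other in none, and the call is too close in 21; this pair was itself counted for the class.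

For a pair of the class that was not counted, estimate the difference at ωB97M-V/def2-TZVP by the one at B3LYP-D3(BJ)/def2-SVP; eight times out of ten the two lie within 1.1 kcal/mol; of the 156 ranked pairs the ranking survives in 135; single reaction energies are shifted at least twice as much, 3.2 kcal/mol against 0.5 kcal/mol in the median; the accuracy of either level is not what these counts test.

In this pair the difference is the same to the tenth at both settings, within the rule's 1.1 kcal/mol; the ranking is the same both times: the methoxy member lies lower at B3LYP-D3(BJ)/def2-SVP and at ωB97M-V/def2-TZVP.

How often such an estimate holds was counted on some computed cases of the class; for further cases it may hold less often.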